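Notes to self on the cyclopropyl carbinol to epoxide step. What the forecaster could see: the two structures, the list of bonds that change, the method and the medium. What it could not see: any computed energy, length or bond order.

The structures, for reference. The reactant is `C[C@@H]([OH:9])[C@H:2]1C[C@H:7]1C` and the product is `C[C@H]1[O:9][C@@H:2]1C[CH2:7]C`. As drawn, O9 carries H9 and sits on the carbon next to C2. C2 and C7 are two of the three carbons of the cyclopropane, and C7 bears a methyl group. In the product O9 is bonded to C2, which closes a three-membered ring with oxygen in it, and the former H9 sits on C7, which is now part of an open propyl chain. Bond by bond: C7-H9 forms, O9-C2 forms, O9-H9 breaks, C2-C7 breaks. The reacting atoms O9, H9, C7 and C2 make a ring of four atoms at the transition state.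

Now the forecast. The forecaster reasoned that nothing in the molecule could act as an acid toward the ring or as a base toward the alcohol. It reasoned that all four bond changes would therefore have to happen in one tight four-centre arrangement. The forecaster argued that the orbitals would be poorly aligned there, and that the hydrogen would have to pass between two atoms that are both still partly bonded. From this it expected a very high barrier. The methyl groups were thought to help only slightly with any developing charge at C7. The forecaster judged that one three-membered ring would be traded for another, and that the exchange of bonds would be close to thermoneutral. A transition state roughly midway along the path was what it expected from that. For the geometry it pictured C2-C7 as well stretched but still partly bonded. The hydrogen, it thought, would be roughly shared between O9 and C7.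

On to the calculation, geometry before energy. The ring bond starts with C2-C7 at 1.52 Å at the reactant end of the path, and the optimised saddle point has C2-C7 at 1.94 Å at the transition state. On that distance: the forecast of 2.15 Å for C2-C7 was 0.21 Å too long. The hydroxyl bond starts with O9-H9 at 0.97 Å at the reactant end of the path, and the saddle point shows O9-H9 at 1.66 Å at the transition state. The forecast of 1.30 Å for O9-H9 was 0.36 Å too short. For the two forming bonds the same structure has C7-H9 at 1.19 Å and O9-C2 at 2.25 Å. The end values to hold against these are C7-H9 at 1.11 Å at the product end of the path and O9-C2 at 1.43 Å. The saddle point carries a single imaginary frequency of 639i cm-1, and in that mode O9-H9 makes up 63% of the stretching of the four forming and breaking bonds in the imaginary mode.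

Next question: how far has each bond come? A convention note for myself: charges are IAO charges and bond orders are Wiberg bond orders in the IAO basis, at B3LYP-D3(BJ)/def2-SVP. For the two breaking bonds, O9-H9 stands at 81% of its change in bond order at the transition state, and C2-C7 stands at 66% of its change in bond order. For the two forming bonds, C7-H9 stands at 69% of its change in bond order, and O9-C2 stands at 23% of its change in bond order. As for the sequence, along the path C7-H9 changes before O9-C2, and along the path O9-H9 and C7-H9 change together. Averaged over the set, the four forming and breaking bonds have made 60% of their change in bond order on average at the transition state. Where the saddle point sits on the path: the blind forecast that the transition state would be central holds: this is a central transition state.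

Charges, reactant beside saddle point. The oxygen goes from O9 with a charge of -0.54 e at the reactant end of the path to O9 with a charge of -0.69 e at the transition state. The carbon it attacks goes from C2 with a charge of -0.14 e at the reactant end of the path to C2 with a charge of 0.07 e at the transition state.

Finally the energies. Convention: the level is ωB97M-V/def2-TZVP//B3LYP-D3(BJ)/def2-SVP in the gas phase and the energies are given in electronic energy, unless something else is named; a barrier is counted from the minimum at the reactant end of the path. The two ends of the path are separated by a reaction energy of 3.1 kcal/mol in electronic energy between the minima at the two ends of the path at ωB97M-V/def2-TZVP//B3LYP-D3(BJ)/def2-SVP in the gas phase. The climb to the four-membered saddle point comes out as a 74.7 kcal/mol barrier in electronic energy above the minimum at the reactant end of the path at ωB97M-V/def2-TZVP//B3LYP-D3(BJ)/def2-SVP in the gas phase. Concerning this height, the blind forecast of 68.0 kcal/mol for the barrier in electronic energy above the minimum at the reactant end of the path at ωB97M-V/def2-TZVP//B3LYP-D3(BJ)/def2-SVP in the gas phase was 6.7 kcal/mol too low.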